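Let us put on the board what the forecaster could see, and what not. It had the two drawings, the list of bonds that change, the level and the medium. It had no number of the calculation. The reactant is `[H]/N=[N:8]/[N:4](C)[CH2:9]O` and the product is `[H]/N=[N+:8](/[N-:4]C)[CH2:9]O`.

We read the drawings ourselves. In the reactant C9 is the methylene carbon that carries the hydroxyl group, and it is bonded to N4, which also bears a methyl group. N4 is bonded to N8, and N8 is doubly bonded to the terminal nitrogen with its hydrogen. Between the two drawings C9-N4 breaks. The new bond is C9-N8. In the product N8 is drawn with a formal positive charge and N4 with a formal negative one. Three reacting atoms, C9, N4 and N8, make up the ring of the transition state.

Now the reasoning from the structures alone. The forecaster pictured C9 bridging the two nitrogens, partly bonded to each. It reasoned that a product with separated formal charges should be costly in a medium that offers nothing to steady them. The forecaster concluded that the transition state would therefore be late. It expected the forming bond to be the shorter of the two, and it expected the breaking bond to be stretched yet still partly intact. For the barrier the forecaster thought of a shift of carbon onto a multiply bonded nitrogen, which should be expensive, and it held that the oxygen lone pair on the neighbouring hydroxyl group might ease it somewhat.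

Then the calculation. At the saddle point the calculation gives 2.08 Å for C9-N8 and 2.23 Å for C9-N4 at the transition state. For how much bonding is left we need a convention: the charges are IAO charges and the bond orders are of Wiberg's kind, in the IAO basis, at B3LYP-D3(BJ)/def2-SVP on the data set's geometries. The calculation gives C9-N8 with a bond order of 0.31 at the transition state and C9-N4 with a bond order of 0.26. On how far each has come: C9-N8 stands at 34% of its change in bond order, and C9-N4 stands at 74% of its change in bond order. For the pair as a whole, the two forming and breaking bonds have made 54% of their change in bond order on average. The charges that the calculation gives include a charge of 0.08 e on C9 and a charge of -0.26 e on N4.

Now we need energies, and again a convention: what follows is electronic energy at B3LYP-D3/TZVP in the gas phase wherever nothing else is named, with each barrier counted from the reactant as the data set optimised it on its own. The energies are the RGD1 data set's own, at B3LYP-D3/TZVP; the set assigned the saddle point to this reaction with a trained classifier and reports no path followed from it at a DFT level; bond orders and charges are ours, at B3LYP-D3(BJ)/def2-SVP on the data set's geometries. For the forward direction the calculation gives a barrier of 61.9 kcal/mol in electronic energy at B3LYP-D3/TZVP in the gas phase (above the reactant as the data set optimised it on its own). Between the two sides it gives a reaction energy of 9.7 kcal/mol in electronic energy at B3LYP-D3/TZVP in the gas phase (between the molecules of the two sides, each as the data set optimised it on its own). For the way back it gives a reverse barrier of 52.2 kcal/mol in electronic energy at B3LYP-D3/TZVP in the gas phase (above the product as the data set optimised it on its own).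

We go through the items one at a time. On the height: the blind forecast of 58.0 kcal/mol for the barrier in electronic energy at B3LYP-D3/TZVP in the gas phase (above the reactant as the data set optimised it on its own) came out 3.9 kcal/mol too low. On where the saddle point stands: the blind forecast that the transition state would be late does not hold: the saddle point is central. On the forming bond: the blind forecast of 1.85 Å for C9-N8 at the transition state came out 0.23 Å too short. On the breaking bond: the forecast of 1.95 Å for C9-N4 came out 0.28 Å too short.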